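The ring of atoms in which the bonds change at the saddle point of `C[OH:5].[H]/N=[CH:2]/[CH2:1]O>>O[CH3:1].[H]/N=[CH:2]/[O:5]C` holds four members: C1, C2, O5 and H5. The steps classed with this one are steps that start from two molecules, taken from a public data set and computed anew; they share one pattern of bonds with it: a carbon-hydrogen bond forms, a carbon-oxygen bond forms, a carbon-carbon bond breaks and a hydrogen-oxygen bond breaks. Membership goes by the changing bonds and by which of them share an atom, not by what else the molecules bear; the largest member has 10 non-hydrogen atoms. One molecule is methanol, in which O5 bears the methyl group and H5. The other is a two-carbon imine with a hydroxyl end. Its C1 is a methylene carbon, with the hydroxyl group, two hydrogens and C2 as neighbours. Its C2 is the imine carbon, with one hydrogen, C1 and a double bond to a nitrogen that carries one hydrogen. The oxygen of the hydroxyl group on C1 carries no label and is a separate atom from O5. Around the ring, O5-H5 breaks on the methanol side and C1-C2 breaks on the imine side. In the same step, C1-H5 forms and C2-O5 forms. C1 is now the carbon of a second methanol: it bears the hydroxyl group and three hydrogens, one of them the former H5. C2 is now an imidate carbon: it bears O5 with its methyl group, its one hydrogen and the double bond to nitrogen. B3LYP-D3(BJ)/def2-SVP for energies, geometries and harmonic frequencies alike, ideal gases at 298.15 K and 1 atm each; in this class two molecules meet at the saddle point, and barriers count from the separated molecules. Three terms lead from the electronic barrier to the free energy of activation: zero-point energy, thermal enthalpy, and minus the temperature times the entropy, each as a change. This step's barrier: 77.4 kcal/mol in electronic energy, 85.1 kcal/mol in free energy; the correction is +7.7 kcal/mol. At the saddle point the two partners travel and tumble as one body; the free motion that is lost shows in the entropy term, +11.6 kcal/mol by itself. The class is counted over 66 steps: their median correction is +7.8 kcal/mol, and four in five of them fall between +6.5 kcal/mol and +9.8 kcal/mol; the step told here lies inside that range. With 7.8 kcal/mol added, the electronic barrier met the barrier in free energy within 2.0 kcal/mol in at least four of five counted steps; the same serves for a further step of the class. Tried on this step: 77.4 kcal/mol and 7.8 kcal/mol add up to 85.2 kcal/mol; the calculation gives 85.1 kcal/mol: 0.1 kcal/mol off, inside the margin.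

How often such an estimate holds was counted on some computed cases of the class; for further cases it may hold less often.

This step's electronic barrier is better taken from ωB97M-V/def2-TZVP, which on the same geometries gives 84.7 kcal/mol.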